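Begin with the groups flanking the turning bond of `N([C@H]1C[C@H](CNC1)C(=O)O)/N=[CH:3]/[c:5]1[c:9](-[c:4]2[c:2](-[c:6]3ccccc3)ccc[cH:7]2)[cH:8]ccc1`, compound P, where C9-C4 joins a pair of six-membered carbon rings. What sits there? Next to the axis of compound P, C8 bears a hydrogen, C5 bears an alkene or imine carbon, C7 bears a hydrogen and C2 bears an aryl ring. From C3 a chain of two nitrogens leads out to a six-membered ring that holds one nitrogen and carries a carboxylic acid.

Now take `C(C(=O)O)Cc1c[cH:16][c:15](-[c:18]2[c:13]([NH:19]C=O)cc(Cl)c[cH:20]2)[n:12]1-[c:11]1c(cc(cc1)C(=O)N)C`, compound Q, where C15-C18 joins a five-membered ring holding N12 to a six-membered carbon ring. What do you find beside this bond? Around C15-C18 of compound Q, N12 bears an aryl ring, C16 bears a hydrogen, C13 bears a nitrogen substituent and C20 bears a hydrogen. The nitrogen on C13 carries a formyl group and H19.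

What do the two have in common? Each shows a turn around the bond that joins two aromatic rings, through the flat form. In both, each ring offers the turning bond one substituted neighbour and one neighbour with a hydrogen. They part in ring size: compound P has six-membered rings on both sides, while compound Q has a five-membered ring on one side, with a ring nitrogen beside the bond. The neural network potential OrbMol v2 yielded the coordinates and energies.

Start with compound P. What must pass what? In the flat form of compound P C5 lines up with C7, and C8 with C2. How far do the rings travel? At the transition state the angle between the two ring planes of compound P comes to 3°; it is about 70° in the form it leaves and about 75° in the form it reaches. Does the rest stay still? A turn about C3-C5 of compound P comes with the motion, and the group joined through C2-C6 of compound P turns as well. What does all this cost? Gas-phase electronic energy is meant, measured from the starting minimum. On that scale you read a climb of 18.0 kcal/mol to the saddle point for compound P. One starting conformer of each molecule was followed. The end minus the start of compound P is 0.2 kcal/mol, too little to call one the lower.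

Turn to compound Q and ask the same things. Going through the plane brings N12 of compound Q past C20 and C16 past C13. The angle between the two ring planes of compound Q reads 1° in the transition state, against about 55° in the form it leaves and about 65° in the form it reaches. Which contacts deserve your eye? Where N12 of compound Q passes C20, C11···H20 closes to 2.20 Å in the transition structure. At the transition state, where C16 of compound Q meets C13, H16···H19 is down to 1.91 Å. Here the calculation returns a barrier of 11.5 kcal/mol for compound Q and a barrier of 10.4 kcal/mol for the way back of compound Q. The step of compound Q ends 1.1 kcal/mol above its start. Each molecule has a single computed transition state here, and more may exist.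

What stands behind these energies? The potential was fitted to ωB97M-V in def2-TZVPD. Which of the two climbs further? Compound P has the higher barrier, 6.5 kcal/mol above that of compound Q. Keep the whole drawings in view as you read that gap: compound P carries its nitrogen ring and acid, and compound Q carries an acid chain, a chlorine and an amide on a methylated benzene ring. The molecules differ in more than the groups next to the axis.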